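How high is the barrier between these two structures? The step as drawn is `O=[N+]([O-])c1c(cccc1)C1=NO[C@](C1)(c1cc(c(OC)c(OC)c1)OC)c1ccc(c(OC[CH:1]=[CH2:2])[c:8]1)OC>>O1N=C(C[C@]1(c1ccc(c2[c:8]1[C@H:1]([CH2:2])CO2)OC)c1cc(c(c(OC)c1)OC)OC)c1c(cccc1)[N+]([O-])=O`

What happens here is a closure of a five-membered ring by an aryl radical at an allyl group.

What has to be known before any number means anything? Begin with the bonds. One bond forms, C1-C8, and C2-C1 becomes single. Next, the surroundings of the reacting atoms. C8 is the benzene ring carbon that carries the unpaired electron. One of its ring neighbours bears the quaternary carbon of the five-membered ring that holds nitrogen and oxygen. The other bears the allyloxy oxygen. C1 is the inner alkene carbon, joined to the methylene next to that oxygen, and C2 is the terminal methylene. In the product the new ring counts five atoms, and two of them belong to the benzene ring. C2 stands outside that ring, as a methylene with the unpaired electron.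

The drawings give no distances, and a sceptic wants them. How close do the two carbons of the new bond stand at the saddle point? The calculation shows C1-C8 measuring 2.32 Å at the saddle point, beside a C1-C8 separation of 1.53 Å at the end of the path. And what of the alkene bond? Its three computed structures show a C2-C1 length of 1.32 Å at the path's reactant end, C2-C1 at 1.35 Å in the transition state and C2-C1 at 1.49 Å at the product end of the path.

Only now does energy become the question. Barriers start from the reactant-side minimum, as gas-phase electronic energy. The energies and geometries were obtained with OrbMol v2, which is a neural network potential.

How high, then, is the step? The closure has a barrier of 5.1 kcal/mol. And where does it finish? The balance of the step is a -29.6 kcal/mol reaction energy between the two end minima. The path began from a single initial conformer. The potential approximates ωB97M-V/def2-TZVPD.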